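The forecaster could see the structures and the bonds that change, and it could see no number of the calculation. The step as drawn is `c1cc(Cn2c(CCc3c([c:7]([cH:8][c:10](c3Cl)O)[O:3][C:9](C)([CH:1]=[CH2:6])C)Cl)ncc2)ccc1>>c1c(cccc1)Cn1ccnc1CCC1=C(Cl)[C:7](=[O:3])[C@@H:8]([C:10](=C1Cl)O)[CH2:6][CH:1]=[C:9](C)C`.

The step is a Claisen rearrangement of an allyl aryl ether.

What do the structures show? In the reactant O3 joins the ring carbon C7 to C9, and C9 bears two methyl groups and the vinyl group of C1 and C6. The ring carbon C8 bears a hydrogen and stands between C7 and C10, and C10 bears a hydroxyl group. In the product C6-C8 forms and C9-O3 breaks. There O3-C7 rises to a double bond, C1-C9 becomes double and C6-C1 drops to a single bond.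

What would set the barrier? The forecaster reasoned that the step must pay for giving up the benzene ring. It thought this cost should weigh on the barrier. The forecaster argued that the two methyl groups on C9 matter most. They should weaken the bond to oxygen and stabilise developing positive and radical character at C9. That should lower the barrier. The chlorine next to C7 should help a little by raising the energy of the reactant. The hydroxyl group at C10 should give a small further benefit by donating electron density to C8. The remote side chain with the imidazole ring should do little.

What would the transition state look like? The forecaster pictured a dissociative transition state at the tertiary centre. It reasoned that the weak C9-O3 bond should be stretched beyond its usual value. The forecaster expected C6-C8 to be long as well because forming it should disrupt the ring.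

How high is the step? The measure is gas-phase electronic energy, from the path's first minimum. OrbMol v2 (a neural network potential) yielded the structures and energies. This step carries a 5.6 kcal/mol reaction energy, from start to end of the path. Its saddle point stands behind a barrier of 31.3 kcal/mol. The blind forecast of 30.5 kcal/mol for the barrier turned out 0.8 kcal/mol too low. One starting conformer lies behind the barrier.

What do the bonds around the two drawn changes look like at the saddle point? GFN2-xTB supplied the bond orders, of Wiberg's kind. The two ring bonds at C8 show a C7-C8 bond order of 1.19 at the transition state and a C8-C10 bond order of 1.24. The oxygen on the ring shows an O3-C7 bond order of 1.46. The three-carbon chain carries a C1-C9 bond order of 1.39 and a C6-C1 bond order of 1.50.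

What of the breaking bond? The saddle point carries a C9-O3 bond order of 0.24. Its length stands at C9-O3 at 1.46 Å at the reactant end against C9-O3 at 2.16 Å at the saddle. The forecast of 2.40 Å for C9-O3 ended up 0.24 Å too long.

And the forming bond? The saddle point carries a C6-C8 bond order of 0.31. Its length stands at C6-C8 at 1.57 Å at the product end against C6-C8 at 2.20 Å in the transition structure. The guess of 2.40 Å for C6-C8 lay 0.20 Å too long. The potential mimics ωB97M-V/def2-TZVPD. To agree with DFT on like steps, the energy of the saddle point was lowered by three tenths of a kcal/mol.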